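The bonds that have to be made and broken carry their atom labels in the reaction as drawn: `CC1(C)C[CH:4]([S@:9](C)=[O:6])[CH2:1]1>>C[S:9][OH:6].CC1(C)C[CH:4]=[CH:1]1`. The step drawn here, read from left to right, is a sulfoxide syn elimination. H1-O6 forms, while H1-C1 and C4-S9 break. The reactant is a single molecule, a sulfoxide on a cyclobutane ring. Its sulfur, S9, is a stereocentre as drawn; it carries a methyl group and the oxygen O6, and it is bonded to the ring carbon C4, which bears one hydrogen. The adjacent ring carbon C1 is a methylene carbon, and H1 is one of its two hydrogens. C1 is also bonded to the ring carbon with two methyl groups, and a methylene carbon links that carbon to C4. The products are two molecules: methanesulfenic acid, in which S9 bears the methyl group and O6, S9-O6 drops to a single bond, and O6 bears the former H1; and a cyclobutene, in which C1-C4 rises to a double bond and C1 and C4 each bear one hydrogen. B3LYP-D3(BJ)/def2-SVP for energies, geometries and harmonic frequencies alike, an ideal gas at 298.15 K and 1 atm; in this class one molecule passes through the saddle point, and barriers count from the reactant at its lowest located minimum. A Gibbs free energy of activation adds to the electronic barrier the changes in zero-point energy, thermal enthalpy and, times minus the temperature, entropy. The electronic barrier of this step, 28.3 kcal/mol, becomes 24.2 kcal/mol in free energy: the correction amounts to -4.1 kcal/mol. 127 steps counted for the class: a median correction of -4.1 kcal/mol, four in five between -5.0 kcal/mol and -3.4 kcal/mol; this step's correction lies inside that range. With only the electronic barrier of a further step in hand: take off 4.1 kcal/mol, keep 0.9 kcal/mol as margin; at least four of five counted steps lay inside. On this step the rule predicts 24.2 kcal/mol, the calculation finds 24.2 kcal/mol, 0.0 kcal/mol away, inside the margin. A basis as small as def2-SVP describes oxidised sulfur poorly. With the geometries unchanged, a better level, ωB97M-V/def2-TZVP, gives this step an electronic barrier of 40.9 kcal/mol.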